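`[CH:7]#[N+:8][CH2-:4].CO/[CH:1]=[CH:6]/[N+](=O)[O-]>>CO[C@@H:1]1[CH:7]=[N:8][CH2:4][C@H:6]1[N+](=O)[O-]`

`[CH:7]#[N+:8][CH2-:4].CC/[CH:1]=[CH:6]/[N+](=O)[O-]>>CC[C@H:1]1[CH:7]=[N:8][CH2:4][C@@H:6]1[N+](=O)[O-]`

The two reactions shown share their class: either one, taken from left to right as drawn, is a 1,3-dipolar cycloaddition of a nitrile ylide to an alkene.

Both reactions draw on the same left-hand partner, a chain of three atoms: C7, bearing one hydrogen, is triply bonded to N8, and N8 is singly bonded to the methylene end C4, with a formal positive charge on N8 and a formal negative charge on C4. Beside it, in the methoxy member and the ethyl member alike, stands an alkene whose double bond joins C1 and C6, with a nitro group on C6. Each right-hand side is one molecule built on a five-membered ring. C7-C1 forms and C4-C6 forms, closing that ring through C1, C7, N8, C4 and C6. C1-C6 drops to a single bond. The triple bond of the ylide is drawn as a double bond on the right-hand side, and the formal charges of the chain are gone. The one group that is changed stands on C1: a methoxy group, bonded through its oxygen, in the methoxy member, and an ethyl group, bonded through its methylene carbon, in the ethyl member. On each side it sits directly on an atom whose bonds change: on the left-hand side an alkene carbon, on the right-hand side the ring carbon joined to C7 and C6.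

Either member's reaction energy is a difference between the separate, relaxed molecules of the two sides: right-hand side less left-hand side; the level B3LYP-D3(BJ)/def2-SVP and electronic energy are common to the four reaction energies; lower means more negative or less positive, and a lower member is named only where the two differ by more than 1.0 kcal/mol; in the solvent model no structure is relaxed again: reactants and products stand as optimised in the gas phase.

In the gas phase, -63.7 kcal/mol is computed as the reaction energy of the methoxy member, -70.3 kcal/mol as that of the ethyl member; the ethyl member's reaction energy is the lower of the two, by 6.6 kcal/mol.

In a conductor-like polarizable continuum model of toluene the methoxy member shows a reaction energy of -62.3 kcal/mol, the ethyl member one of -69.6 kcal/mol; the difference comes to 7.3 kcal/mol, and the lower value belongs to the ethyl member.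

The difference, the ethyl member's reaction energy less the methoxy member's, is itself a reaction energy: that of a formal exchange, the ethyl member's reaction run forwards and the methoxy member's run backwards.

The shifts from the gas phase to the conductor-like model of toluene are +1.4 kcal/mol (the methoxy member) and +0.7 kcal/mol (the ethyl member); the difference reads -6.6 kcal/mol in the gas phase and -7.3 kcal/mol in the conductor-like model of toluene and so changes by 0.7 kcal/mol.

Within the class (149 counted pairs from 176 reactions), a pair's difference changes by a median of 0.2 kcal/mol, against 0.3 kcal/mol for a reaction energy alone, both as sizes; in eight pairs out of ten the change is 0.3 kcal/mol or less; for the 115 pairs that can be ranked in the gas phase, the ranking in the conductor-like model of toluene is the same in 113, reversed in none and too close to call in 2; this pair was itself counted.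

Looking ahead to the next pair of this class, take the difference in the conductor-like model of toluene to be its value in the gas phase: within 0.3 kcal/mol of that value eight times out of ten; the ranking is kept in 113 of 115 ranked pairs; one reaction energy alone shifts by 0.3 kcal/mol in the median, more than the 0.2 kcal/mol of a difference but short of double; the counts compare one setting with the other and give no verdict on the continuum model.

This pair's own difference changes by 0.7 kcal/mol between the two settings, outside the rule's 0.3 kcal/mol; the ethyl member stays the lower member, in the gas phase and in the conductor-like model of toluene.

How often such an estimate holds was counted on some computed cases of the class; for further cases it may hold less often.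

On the same geometries the more reliable ωB97M-V/def2-TZVP gives gas-phase reaction energies of -71.5 kcal/mol for the methoxy member and -76.6 kcal/mol for the ethyl member.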